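Notes to self, straight from the drawing: `FC(F)(F)c1cccc(C(=O)N[C@@H]2C(=O)N(CC2)[C@@H]2[C@@H](C[C@@H](CC2)[N:4](C)C(C)C)NS(=O)(C)=O)c1.C=C[CH2:9][Br:6]>>C=C[CH2:9][N@@+:4](C)(C(C)C)[C@@H]1CC[C@H](N2CC[C@H](NC(=O)c3cccc(C(F)(F)F)c3)C2=O)[C@H](NS(C)(=O)=O)C1.[Br-:6]`. On the left, N4 is a neutral tertiary amine nitrogen carrying a methyl group, an isopropyl group and a ring carbon. Further round that ring sit a methanesulfonamide group and a ring amide. C9 is a methylene carbon carrying Br6 and a vinyl group. On the right, N4 carries four carbons and a formal positive charge, and Br6 stands as bromide. N4-C9 forms and C9-Br6 breaks. The drawing shows a displacement of halide from an alkyl halide by a tertiary amine.

How high is the barrier of this step? Which number deserves that name, when one saddle point can be quoted in several kinds of energy and from more than one zero? How far apart do those numbers lie?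

Before any energy, the convention: barriers start from the separate molecules, as gas-phase electronic energy, if nothing else is said. The energies and structures were taken from OrbMol v2 (a neural network potential).

Kind of energy first, beginning from the bare electronic energy. The calculation gives the step a 24.1 kcal/mol barrier above the isolated molecules, in electronic energy. The low-mode treatment after Grimme gives each vibration an entropy between that of a harmonic oscillator and that of a free rotor, closer to the rotor the softer the vibration, while zero-point energy and enthalpy stay harmonic. The barrier from the separated molecules rises by 15.7 kcal/mol as free energy (low modes after Grimme, 298 K, 1 atm) is used instead of electronic energy. That puts the step at a 39.8 kcal/mol barrier above the separate molecules, in free energy. The path started from a single initial conformer.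

Now the zero of the count: from where is the barrier counted when two partners meet? The other zero gives the step a 31.6 kcal/mol barrier above the complex of both partners, in electronic energy. Counting from the two partners' complex instead of the isolated molecules puts 7.5 kcal/mol on the electronic barrier. The fourth number for this one saddle point is a 33.5 kcal/mol barrier above the two partners' complex, in free energy. The potential approximates ωB97M-V in def2-TZVPD.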